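What happens to methyl acrylate in this step, how large is the correction to its barrier between two kinds of energy, and what margin do I keep for a further step like it?

Let us begin with the groups at the reacting atoms in the drawing: `C[O:5][C:6](=[O:7])[CH:9]=[CH2:1]>>C[O:5][CH2:1][CH:9]=[C:6]=[O:7]`. C6 is the carbonyl carbon of an ester group: it bears the carbonyl oxygen O7, the methoxy oxygen O5 and C9. C9 is the inner carbon of a vinyl group, with one hydrogen, and C1 is the methylene end of that group. O5 carries the methyl group. What changes in this step is this: a carbon-oxygen bond forms, a carbon-oxygen bond breaks, a carbon-carbon single bond becomes a double bond and a carbon-carbon double bond becomes a single bond; the class of this step holds steps that start from one molecule, taken from two public data sets and computed anew, that share one pattern of such changes with it. The class takes in which changing bonds share an atom and leaves out all else in a structure; in size the members go up to 10 non-hydrogen atoms.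

The reactant is methyl acrylate, and the product is its isomer methoxymethylketene, each a single molecule. The O5-C6 bond breaks and the C1-O5 bond forms, which places the methoxy group on C1. C1-C9 drops to a single bond, and C9-C6 rises to a double bond. At the saddle point, C1, C9, C6 and O5 form a ring of four atoms, with O7 outside it. New in the product is the ketene unit, in which C6 bears two double bonds, one to C9 and one to O7, and C1 is a methylene carbon bearing O5 and joined to C9.

Both barriers count from the minimum at the reactant end of the path, at B3LYP-D3(BJ)/def2-SVP in the gas phase, with geometries and harmonic frequencies of that level; in this class one molecule passes through the saddle point. A barrier with zero-point energy is the electronic barrier plus the change in the energy that vibrations retain at absolute zero. This step has an electronic barrier of 65.0 kcal/mol; with zero-point energy it stands at 63.0 kcal/mol: a correction of -2.0 kcal/mol. Over 284 counted steps of the class: a median correction of -2.5 kcal/mol, -3.2 kcal/mol to -1.6 kcal/mol for four in five; this step's correction lies inside that range. The rule to carry over: electronic barrier less 2.5 kcal/mol gives the barrier with zero-point energy, within 0.9 kcal/mol for at least four in five counted steps. Checked on this step itself: 62.5 kcal/mol from the rule, 63.0 kcal/mol from the calculation, a distance of 0.5 kcal/mol, inside the margin.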